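`CCOc1c[c:4]([NH:2][C:6](=[O:3])/[C:7](=C(/C)O)[C:1]#N)c(F)cc1C(=O)Nc1c(Cl)cccc1Cl`

The part that moves is the amide bond C6-N2, in this molecule: `CCOc1c[c:4]([NH:2][C:6](=[O:3])/[C:7](=C(/C)O)[C:1]#N)c(F)cc1C(=O)Nc1c(Cl)cccc1Cl`. No bond forms or breaks: this is a rotation about the carbon-nitrogen bond of an N-aryl amide. N2 carries H2 and the aryl ring through C4, and C6 carries O3 and C7. C7 bears the nitrile through C1 and is double-bonded to an enol carbon with its methyl and hydroxyl groups. Around the aryl ring sit a fluorine, an ethoxy group and a carboxamide that leads to another ring, chlorinated at both positions beside its nitrogen-bearing carbon. At the start H2 stands on the side of O3, and at the end C4 does. OrbMol v2, a neural network potential, gave the structures and energies.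

The forecaster, given only the drawing and the motion, read the start as the unfavoured cis-type amide, with the aryl ring anti to O3 and pushed toward the cyano-bearing side at C7. It took the end for the ordinary arrangement, with C4 beside O3, the ring free to stay almost coplanar with the amide, a ring hydrogen touching O3, and H2 near the ortho fluorine and the cyano group. It therefore judged the rotation downhill, by somewhat more than in a plain anilide, because the crowded start forces the ring to twist and loses conjugation. It saw the enol hydroxyl hydrogen-bonded to O3 in both end states, which makes O3 a better acceptor and rewards donation from nitrogen into the carbonyl, and it let the barrier rise a little as that donation is partly lost at the saddle. Against this it set the electron-poor ring, which competes for the nitrogen lone pair, and the push-pull enol, which already feeds the carbonyl, leaving the amide resonance weaker than in an alkyl amide. Starting from the higher-energy isomer, it reasoned, would trim the climb as well. At the saddle it pictured nitrogen as pyramidal, with its lone pair out of conjugation with the carbonyl, and it looked for a clear stretch of C6-N2.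

The dihedral angle O3-C6-N2-H2 is about 10° at the start, 69° at the saddle point and about 180° at the end. The dihedral angle O3-C6-N2-C4 is about -160° at the start, -65° at the saddle point and about 0° at the end. A turn about C4-N2 comes with the motion.

How much energy does the passage cost? Gas-phase electronic energy is meant, and barriers count from the start, save where noted. The path takes a climb of 10.3 kcal/mol in electronic energy to the saddle point and comes to 10.0 kcal/mol as a free energy barrier after Grimme. Only one starting conformer was followed. The guess for the barrier, 14.0 kcal/mol, lay 3.7 kcal/mol too high. The profile also holds a return barrier of 17.6 kcal/mol in electronic energy. How do the end points compare? Counted from the start, the final form is 7.3 kcal/mol lower in electronic energy. Counted in free energy, end minus start is -7.0 kcal/mol. The guess for end minus start, -5.0 kcal/mol, lay 2.3 kcal/mol too high.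

How far does the axis stretch on the way over? C6-N2 is 1.36 Å at the start, 1.43 Å at the saddle point and 1.36 Å at the end. The forecast of 1.44 Å for the axis at the saddle point was 0.01 Å too long. What becomes of the geometry at nitrogen? The angle sum at N2 reads about 345° at the saddle point, against 359° at the start and 360° at the end. At the saddle point H2 and C4 straddle the carbonyl plane and lean toward O3. What happens at the carbonyl and beyond it? C6-O3 moves from 1.24 Å through 1.23 Å at the saddle point to 1.24 Å. A second saddle point, with the pyramid at nitrogen inverted, was not sought. The twist about C6-C7 (zero when flat) is about 10° at the start, about 0° at the saddle point and about 0° at the end. The potential was trained on ωB97M-V/def2-TZVPD.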